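For the step `c1ccc(/[CH:8]=[CH:5]\[CH2:9][SiH3:3])cc1>>c1ccc([C@H:8]([SiH3:3])[CH:5]=[CH2:9])cc1`, which bonds change between which labelled atoms, and what barrier do two calculations on one set of geometries give for it?

A phenyl ring and one hydrogen sit on C8, one hydrogen sits on C5, and the silyl group, silicon Si3 with its three hydrogens, sits on the methylene carbon C9 next to C5. The step drawn here, read from left to right, is a 1,3-silyl shift of an allylsilane.

The three carbons C8, C5 and C9 form an open chain in the reactant, with a double bond between C8 and C5 and a single bond between C5 and C9. That double bond is drawn cis: the phenyl ring on C8 and the silicon-bearing methylene on C5 stand on the same side of it. Silicon has four single bonds, three to hydrogen and one to carbon, and the molecule is neutral, with no formal charge on any atom. Four bonds change in the step. Si3-C9 breaks and Si3-C8 forms, so silicon ends on the opposite end of the three-carbon chain, again with four single bonds. C9-C5 rises to a double bond and C5-C8 drops to a single bond. The phenyl ring and the three hydrogens on silicon take part in none of these changes. New in the product are the bond from silicon to C8 and the double bond at C9: C8 now bears silicon, the phenyl ring, one hydrogen and C5, which makes it a stereocentre, drawn with one configuration, and C9 is now a methylene end with two hydrogens.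

The geometries come from B3LYP-D3(BJ)/def2-SVP; the barriers, electronic energies in the gas phase, count from the reactant at its lowest located minimum. At M06-2X/def2-TZVP this step's barrier is 46.7 kcal/mol, at ωB97M-V/def2-TZVP 48.5 kcal/mol: a move by +1.8 kcal/mol. That move has a median of +1.5 kcal/mol in its class (34 steps computed alike) and runs from +1.1 kcal/mol to +1.9 kcal/mol in eight of ten: this step lies inside that span. In eight of ten or more of these steps the class's median, added to the barrier at M06-2X/def2-TZVP, gave the barrier at ωB97M-V/def2-TZVP to within 0.4 kcal/mol: on a next step of the class computed alike allow for that much. On this step itself 46.7 kcal/mol with the median added gives 48.2 kcal/mol, 0.3 kcal/mol from the 48.5 kcal/mol at ωB97M-V/def2-TZVP: within that allowance.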